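Look at what hangs on the reacting atoms in `C[N:6]([SiH3:8])[C:7](OC1CCC1)=[O:4]>>C/[N:6]=[C:7](\OC1CCC1)[O:4][SiH3:8]`: on the left, N6 carries a methyl group and a silyl group, Si8 with its three hydrogens, and its third neighbour is the carbonyl carbon C7. The step drawn here, read from left to right, is a 1,3-shift of a silyl group from nitrogen to oxygen. The left-hand molecule is a carbamate: C7 holds its carbonyl oxygen O4, the nitrogen N6, and a second oxygen that ties it to a cyclobutyl group. That cyclobutyl ring has four carbons and hangs on its oxygen through one of them. The right-hand molecule has the same atoms, joined differently. Si8-O4 is the new bond, and Si8-N6 is gone. N6-C7 rises to a double bond, and C7-O4 drops to a single bond. That leaves N6 with two neighbours, the methyl carbon and C7, and it leaves O4 as a bridge between C7 and Si8. On the right, C7 is an imine carbon with two singly bonded oxygens, O4 and the oxygen of the cyclobutyl group. All energies are electronic energies in the gas phase; a reaction energy is the difference between the reactant and the product, each at its lowest located minimum; one set of geometries, optimised at B3LYP-D3(BJ)/def2-SVP, serves both levels. The reaction energy of this step is 12.1 kcal/mol at B3LYP/def2-SVP, 13.2 kcal/mol at B3LYP-D3(BJ)/def2-SVP: a shift of +1.1 kcal/mol. In this class, with 198 steps counted, the shift has a median of +1.9 kcal/mol, eight of ten from +1.0 kcal/mol to +3.6 kcal/mol; this step, one of those counted, lies inside that span. Given a further step of the class, its reaction energy at B3LYP/def2-SVP plus 1.9 kcal/mol stands for the one at B3LYP-D3(BJ)/def2-SVP, allowing 1.7 kcal/mol (how far that span reaches from its median); such a margin covers the move from one level to the other and says nothing of the error left at the second. This step by the rule: 12.1 kcal/mol plus 1.9 kcal/mol comes to 14.0 kcal/mol, where B3LYP-D3(BJ)/def2-SVP gives 13.2 kcal/mol; the difference, 0.8 kcal/mol, is inside the margin.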